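Student: If a paper quotes a barrier for this fragmentation, how much does that number depend on the level at which it was evaluated?

Tutor: Let us begin with the bonds. In `[H]/N=[C:6](\[O:8]C)[C:3](=C)/[CH:4]=N/[H]` the methoxy oxygen O8 sits on C6, and C6 is joined to C3, which carries the terminal methylene group and the imine carbon C4. On the way to `[H]/N=[CH:4]/[O:8]C` and `C=[C:3]=[C:6]=N`, C4-O8 forms, C3-C4 breaks and C6-O8 breaks. C6-C3, drawn single in the reactant, rises to a double bond in the cumulated fragment. The methoxy group thus changes its partner from C6 to C4, and C4 leaves C3 in the same step. The reacting atoms C3, C4, O8 and C6 form a ring of four atoms at the saddle point.

The saddle point and the minima on both sides of it were optimised at B3LYP-D3(BJ)/def2-SVP in the gas phase. Every other level is a single point on those geometries. That leaves us with questions. What does the dispersion term contribute to the barrier? Which way does the barrier move at each of the other levels, and by how much? How high is it in each case?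

Before any energy appears, the convention: barriers are counted from the minimum at the reactant end of the path; unless something else is named they are given in electronic energy, in the gas phase, at B3LYP-D3(BJ)/def2-SVP.

We take the shifts one level after another, starting with the level that has the same basis set as the geometries. For the dispersion term the calculation gives a plain answer: at B3LYP-D3(BJ)/def2-SVP, in electronic energy, the D3(BJ) dispersion term moves the barrier, counted from the minimum at the reactant end of the path, by 0.9 kcal/mol, which counts as about the same. Next come the two levels with the triple-zeta basis set. According to the calculation, going from B3LYP-D3(BJ)/def2-SVP to M06-2X/def2-TZVP//B3LYP-D3(BJ)/def2-SVP, in electronic energy in the gas phase, raises the barrier, counted from the minimum at the reactant end of the path, by 3.9 kcal/mol. For the remaining level the calculation finds that going from B3LYP-D3(BJ)/def2-SVP to ωB97M-V/def2-TZVP//B3LYP-D3(BJ)/def2-SVP, in electronic energy in the gas phase, raises the barrier, counted from the minimum at the reactant end of the path, by 2.7 kcal/mol.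

Now you can read the barriers themselves, in the same order of levels. The calculation gives them side by side: on the geometries optimised at B3LYP-D3(BJ)/def2-SVP, the saddle point's and those of the minima on both sides, the barrier in electronic energy above the minimum at the reactant end of the path in the gas phase comes to 81.1 kcal/mol at B3LYP-D3(BJ)/def2-SVP, 80.3 kcal/mol at B3LYP/def2-SVP, 85.0 kcal/mol at M06-2X/def2-TZVP and 83.8 kcal/mol at ωB97M-V/def2-TZVP.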